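Which bonds change between the labelled atoms of this step, and what does its barrier come to in two kinds of calculation?

As drawn, in `C1CC1[N+:2](=[CH2:6])[O-:3].N#C[C:1](C#N)=[CH2:7]>>N#C[C:1]1(C#N)[O:3][N:2](C2CC2)[CH2:6][CH2:7]1` a cyclopropyl group sits on the nitrogen N2 and two cyano groups sit on the carbon C1. As drawn, from left to right, this step is a 1,3-dipolar cycloaddition of a nitrone to an alkene.

The nitrone `[CH2:6]=[N+:2]([O-:3])C1CC1` has three reacting atoms in a row: the methylene carbon C6, the nitrogen N2 and the oxygen O3. C6 is doubly bonded to N2 and bears two hydrogens. N2 carries the formal positive charge. O3 is singly bonded to N2 and carries the formal negative charge. The cyclopropyl group is a three-membered carbon ring joined to N2 through one of its carbons. In the alkene `[CH2:7]=[C:1](C#N)C#N`, C7 is a methylene end with two hydrogens, doubly bonded to C1, and C1 bears both cyano groups and no hydrogen.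

The labels pair the ends of the two molecules: C6 meets C7, and O3 meets C1. The new bond C6-C7 forms between the two methylene carbons, and the new bond O3-C1 forms between the oxygen and the carbon with the cyano groups. Two bonds form and none breaks. C6-N2 drops to a single bond, and C7-C1 drops to a single bond. At the saddle point the reacting atoms form a ring of five atoms.

The product `N#C[C:1]1(C#N)[CH2:7][CH2:6][N:2](C2CC2)[O:3]1` holds a new five-membered ring of one oxygen, one nitrogen and three carbons. In it C1 bears the two cyano groups and the ring oxygen, N2 bears the cyclopropyl group, and neither N2 nor O3 carries a formal charge.

Counted from the complex of the two partners: electronic energies, gas phase, geometries from B3LYP-D3(BJ)/def2-SVP throughout. From the separated molecules this step's barrier at B3LYP-D3(BJ)/def2-SVP reads -3.5 kcal/mol: the minus sign means that the saddle point lies below them; they first bind to a complex 9.3 kcal/mol below them, and from that complex the barriers here are counted. The depth of the complex is no sharp number here: in a double-zeta basis close partners borrow each other's basis functions, and that lowers both the complex and the transition state by a few kcal/mol against the separated molecules. This step's barrier is 5.8 kcal/mol at B3LYP-D3(BJ)/def2-SVP and 10.3 kcal/mol at ωB97M-V/def2-TZVP: it moves by +4.5 kcal/mol. That move has a median of +2.8 kcal/mol in its class (386 steps computed alike) and runs from +1.4 kcal/mol to +4.1 kcal/mol in eight of ten: this step lies over the upper end of that span. In eight of ten or more of these steps the class's median, added to the barrier at B3LYP-D3(BJ)/def2-SVP, gave the barrier at ωB97M-V/def2-TZVP to within 1.4 kcal/mol: on a next step of the class computed alike allow for that much. For this step the sum is 8.6 kcal/mol and the barrier at ωB97M-V/def2-TZVP 10.3 kcal/mol: 1.7 kcal/mol apart, outside the allowance; without the median added the miss is 4.5 kcal/mol; this step is one of the 386 steps counted.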